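Two drawings, and nothing else taken on trust yet: `N#[C:1][N+:12]#[C-:11].C=[C:2]=[O:5]>>C=[C:2]([O:5][C:11]#[N:12])[C:1]#N` is the first reaction and `C=C1C[CH2:4]C1.N=[C:10]=[NH:13]>>[H]/N=[C:10](/[NH2:13])[CH:4]1CC(=C)C1` the second reaction. Between the reaction of an isocyanide bearing a cyano group with ketene and the reaction of methylenecyclobutane with carbodiimide, which has the higher barrier in electronic energy, which has the higher barrier in free energy, and by how much does the gap between them change from the one kind of energy to the other?

Begin with what is plainly there in the first reaction, atom by atom. The isocyanide is a chain of four heavy atoms. A cyano group, made of C1 and its terminal nitrogen, is attached through C1 to N12, and N12 is joined by a triple bond to C11. The drawing puts a formal plus on N12 and a formal minus on C11. Ketene has a methylene end double-bonded to C2, and C2 is double-bonded in turn to O5. The labels say what the arrow does to these atoms. O5-C11 forms, C2-C1 forms and C1-N12 breaks. C2-O5 drops to a single bond. C11-N12 is drawn triple on both sides of the arrow; what the drawing does change at those two atoms is the formal charges, which are gone in the product. Check the product atom by atom. C2 keeps its double bond to the methylene end, now bears the cyano group of C1, and carries O5 by a single bond. O5 in turn carries C11, and C11 with N12 is a new cyano group on oxygen. Counted through C1, N12, C11, O5 and C2, the reacting atoms form a ring of five atoms at the transition state.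

The second reaction gets the same audit. Methylenecyclobutane is a four-membered carbon ring with a methylene group double-bonded to one ring carbon. C4 is the ring carbon across from that one, and H4 is one of its hydrogens. Carbodiimide has C10 at its centre, double-bonded to N13 on one side and to the other nitrogen on the other side, and each nitrogen bears a hydrogen. Again the labels decide. C4-C10 forms, N13-H4 forms and C4-H4 breaks. C10-N13 drops to a single bond. In the product the former H4 sits on N13, which has become an amino group, while the other nitrogen keeps its double bond to C10. C10 thus carries the amino group, the imine nitrogen and the ring through C4: an amidine hangs on the ring. The four-membered ring and its methylene group come through the arrow as drawn. Counted through C4, H4, N13 and C10, the reacting atoms form a ring of four atoms at the transition state.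

Now lay the drawings side by side. Each has a central carbon with a double bond on either side, ketene in the first reaction and carbodiimide in the second reaction. Each time that central carbon ends with a new bond to carbon, and one of its double bonds has dropped to a single bond. Each time, too, the bond that breaks lies in the molecule without the central carbon. What travels is a cyano group in the first reaction and a hydrogen in the second reaction. The hydrogens of the first reaction sit on the methylene end of ketene, and the drawing leaves all of them where they were. The hydrogens of the second reaction sit on the ring, on the methylene group and on both nitrogens, and one of them moves. Formal charges appear in the first reaction alone, and a ring in a drawn molecule appears in the second reaction alone. A sceptic also asks how the pair was chosen: one or more of the bonds that form or break in the second reaction end at a hydrogen atom, in the first reaction none does; both start from two molecules and end as one; the two are paired because their electronic barriers lie within 5.0 kcal/mol, their heavy atoms within three, they share no molecule and are not of one class.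

All barriers here stand at ωB97M-V/def2-TZVP on geometries from B3LYP-D3(BJ)/def2-SVP in the gas phase; each barrier is counted from the separated molecules. Zero-point and thermal terms come from a frequency calculation at B3LYP-D3(BJ)/def2-SVP, at 298.15 K.

The barrier of the first reaction, kind by kind, in kcal/mol: 68.6 (electronic energy), 69.5 (with zero-point energy), 68.2 (enthalpy), 79.7 (free energy, harmonic, 1 atm), 77.9 (free energy, low modes after Grimme, 1 M). For the second reaction, in kcal/mol: 73.2 in electronic energy, 71.0 with zero-point energy, 70.7 as an enthalpy, 81.5 as a free energy (harmonic, 1 atm), 80.1 as a free energy (low modes after Grimme, 1 M).

From 1 atm to 1 M both free-energy barriers fall by 1.9 kcal/mol at 298.15 K (RT ln 24.46): in each reaction two molecules become one saddle point. The low modes' treatment after Grimme moves the first reaction's barrier by about 0.0 and the second's by about +0.5 kcal/mol in the last step, apart from the standard state.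

In electronic energy the second reaction's barrier is the higher by 4.6 kcal/mol, in free energy (low modes after Grimme, 1 M) by 2.2 kcal/mol: the gap has shrunk by 2.4 kcal/mol. Zero-point energy changes the first reaction's barrier less the second's by +3.1, the step to enthalpy by -1.0, the step to free energy by +0.7 and the last step by -0.4 kcal/mol; a plus raises the first reaction's barrier against the second's. Of the four steps zero-point energy moves the gap most; that step leads in 57 of every 100 pairs of this kind (a hydrogen at the changing bonds in one reaction alone; both from two molecules to one) chosen as this one is, computed alike, in which one step leads at all; zero-point energy and the step to enthalpy pull against each other. Adding zero-point energy moves the second reaction's barrier by -2.2 and the first reaction's by +0.9 kcal/mol: the second reaction's step is the lower.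

C4-H4 sits on the ring carbon across from the carbon that bears the methylene group in methylenecyclobutane. Counted off the drawings, the first reaction has two bonds to hydrogen at its start and the second ten. Above 2,500 cm-1 the first reaction has two modes in the two separate molecules and two at the saddle point, the second ten and nine; in both the first count equals the number of bonds to hydrogen atoms; in the second reaction one bond to hydrogen breaks, C4-H4, and one such mode is missing at the saddle point; in the first reaction none breaks and none is missing. Of the two zero-point steps the modes above 2,500 cm-1 give 0.0 in the first reaction and -4.5 kcal/mol in the second, the lower in the second reaction; all other modes together give +0.9 in the first and +2.3 kcal/mol in the second. In this pair, as in 67 of 100 of its kind, the lower zero-point step is that of the reaction with a hydrogen among the atoms whose bonds form or break; here every pair of the kind is counted, whichever step leads, and only the two zero-point steps are compared. In the second reaction one stretch of a bond to hydrogen, a mode above 2,500 cm-1, is there in the two separate molecules and not at the saddle point: that of the bond that breaks; its zero-point energy comes off the barrier; the modes above 2,500 cm-1 put 4.5 kcal/mol between the two zero-point steps, and all other modes together close 1.4 kcal/mol of that gap again.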